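In `C[C:1]1=[N+:6]([O-:7])CCC1` the carbon C1 carries a methyl group and sits in a five-membered ring with N6, and N6 carries O7; the formal charges are plus on N6 and minus on O7. In `C/[CH:4]=[CH:9]/C` C4 and C9 each carry one methyl group and one hydrogen, trans across their double bond. The step as drawn is `C[C:1]1=[N+:6]([O-:7])CCC1.C/[CH:4]=[CH:9]/C>>C[C@:1]12CCC[N:6]1[O:7][C@H:9](C)[C@H:4]2C`. As drawn, from left to right, this step is a 1,3-dipolar cycloaddition of a nitrone to an alkene.

Which bonds change? C1-C4 forms and O7-C9 forms. C1-N6 drops to a single bond, and C4-C9 drops to a single bond. The product has a new five-membered ring of C1, C4, C9, O7 and N6, and this ring shares the C1-N6 bond with the old one.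

What should this cost? The forecaster reasoned that the alkene lacked any group that would narrow the frontier gap. It thought the methyl groups at both forming bonds and the quaternary centre at C1 would raise the cost somewhat. The forecaster judged that the ring would lock the nitrone in its reactive geometry.

What should the step give back? The forecaster reasoned that trading a carbon-nitrogen and a carbon-carbon double bond for a carbon-carbon and a carbon-oxygen single bond would be strongly exothermic. It expected the weak nitrogen-oxygen single bond and the new quaternary centre to temper that.

How high is the climb? Unless something else is named, barriers are counted from the separated molecules and given in electronic energy, in the gas phase, at ωB97M-V/def2-TZVP//B3LYP-D3(BJ)/def2-SVP. The calculation finds a barrier that comes to 16.9 kcal/mol in electronic energy above the separated molecules at ωB97M-V/def2-TZVP//B3LYP-D3(BJ)/def2-SVP in the gas phase. The blind forecast of 17.0 kcal/mol for the barrier in electronic energy above the separated molecules at ωB97M-V/def2-TZVP//B3LYP-D3(BJ)/def2-SVP in the gas phase proved 0.1 kcal/mol too high, which counts as a hit.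

What does the kind of energy do to that number? With zero-point energy comes a barrier that comes to 18.8 kcal/mol in electronic energy with zero-point energy above the separated molecules at ωB97M-V/def2-TZVP//B3LYP-D3(BJ)/def2-SVP in the gas phase. Enthalpy brings a barrier that comes to 17.8 kcal/mol in enthalpy above the separated molecules at ωB97M-V/def2-TZVP//B3LYP-D3(BJ)/def2-SVP in the gas phase. Free energy then gives a barrier that comes to 32.1 kcal/mol in free energy (harmonic, 1 atm) above the separated molecules at ωB97M-V/def2-TZVP//B3LYP-D3(BJ)/def2-SVP in the gas phase.

The treatment of low modes after Grimme places each vibration's entropy between that of a harmonic oscillator and that of a free rotor, the softer vibrations lying closer to the rotor, while zero-point energy and enthalpy stay harmonic. That treatment yields a barrier that comes to 32.3 kcal/mol in free energy (low modes after Grimme, 1 atm) above the separated molecules at ωB97M-V/def2-TZVP//B3LYP-D3(BJ)/def2-SVP in the gas phase. A change of standard state yields a barrier that comes to 30.2 kcal/mol in free energy (harmonic, 1 M) above the separated molecules at ωB97M-V/def2-TZVP//B3LYP-D3(BJ)/def2-SVP in the gas phase. Both changes at once yield a barrier that comes to 30.4 kcal/mol in free energy (low modes after Grimme, 1 M) above the separated molecules at ωB97M-V/def2-TZVP//B3LYP-D3(BJ)/def2-SVP in the gas phase.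

From where is the barrier counted? A second starting point gives a barrier that comes to 23.0 kcal/mol in electronic energy above the complex of the two partners at ωB97M-V/def2-TZVP//B3LYP-D3(BJ)/def2-SVP in the gas phase. The same zero in free energy carries a barrier that comes to 27.4 kcal/mol in free energy (harmonic, 1 atm) above the complex of the two partners at ωB97M-V/def2-TZVP//B3LYP-D3(BJ)/def2-SVP in the gas phase.

How far apart do the two zeros lie? Counted from the complex of the two partners the barrier in electronic energy at B3LYP-D3(BJ)/def2-SVP in the gas phase is 8.2 kcal/mol higher than counted from the separated molecules. The depth of the complex is no sharp number here: in a double-zeta basis close partners borrow each other's basis functions, and that lowers both the complex and the transition state by a few kcal/mol against the separated molecules.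

Where does the step lead? The step has a reaction energy of -24.1 kcal/mol in electronic energy between the minima at the two ends of the path at ωB97M-V/def2-TZVP//B3LYP-D3(BJ)/def2-SVP in the gas phase. It also has a reaction energy of -16.2 kcal/mol in electronic energy between the minima at the two ends of the path at B3LYP-D3(BJ)/def2-SVP in the gas phase. Beside these stands a reaction energy of -30.2 kcal/mol in electronic energy between the separate, relaxed molecules of the two sides at ωB97M-V/def2-TZVP//B3LYP-D3(BJ)/def2-SVP in the gas phase. On that last figure, the blind forecast of -30.0 kcal/mol for the reaction energy in electronic energy between the separate, relaxed molecules of the two sides at ωB97M-V/def2-TZVP//B3LYP-D3(BJ)/def2-SVP in the gas phase proved 0.2 kcal/mol too high, which counts as a hit.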